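The step as drawn is `CO[C:9]1=[CH:11][C@@H:6]2[O:2][C:4](=O)[C@H:10]1[C:5](C)=[CH:1]2>>CO[c:9]1[cH:11][cH:6][cH:1][c:5](C)[cH:10]1.O=[C:4]=[O:2]`. The step drawn here, read from left to right, is a retro-Diels-Alder loss of carbon dioxide from the bicyclic adduct of a 2-pyrone and an alkyne. The reactant is a bicyclic lactone in which a two-atom ester bridge spans two positions of a six-membered carbon ring. The methoxy group sits on C9 and the methyl group on C5, and each of these alkene carbons is bonded to C10. C10 is a bridgehead carbon that carries one hydrogen and the carbonyl carbon C4. The other bridgehead, C6, carries one hydrogen and the ring oxygen O2, and its neighbours C11 and C1 each carry one hydrogen. Two bonds break, C10-C4 and C6-O2, and no previously unbonded pair of atoms becomes bonded. The products are carbon dioxide and a benzene ring with methoxy on C9 and methyl on C5, the two substituents standing on either side of C10. O2-C4, a single bond in the reactant, rises to a double bond in carbon dioxide. C10-C9, C10-C5, C11-C6 and C6-C1, all drawn single in the reactant, gain double-bond character in the benzene ring. C9-C11 and C5-C1, drawn double in the reactant, lose double-bond character there. Reaction energies are differences between the separate, relaxed molecules of the two sides; all energies are electronic energies in the gas phase; one set of geometries, optimised at B3LYP-D3(BJ)/def2-SVP, serves both levels. The reaction energy of this step is -43.8 kcal/mol at B3LYP-D3(BJ)/def2-SVP, -40.0 kcal/mol at ωB97M-V/def2-TZVP: the reaction energy shifts by +3.8 kcal/mol. Among the 367 steps counted for this class, the median shift is +3.6 kcal/mol, with eight of ten between +3.0 kcal/mol and +4.4 kcal/mol; this step, one of those counted, lies inside that span. For a further step in this class, the reaction energy at ωB97M-V/def2-TZVP is estimated as the one at B3LYP-D3(BJ)/def2-SVP plus 3.6 kcal/mol, usually to within 0.8 kcal/mol, that span's farthest reach from its median; the margin is on the shift between the two levels alone, not on how accurate either level is. Worked on this step, -43.8 kcal/mol plus 3.6 kcal/mol makes -40.2 kcal/mol; the value computed at ωB97M-V/def2-TZVP is -40.0 kcal/mol, a gap of 0.2 kcal/mol, inside the margin.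

How often such an estimate holds was counted on some computed cases of the class; for further cases it may hold less often.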